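The forecaster had the drawing, the list of bonds that change, the level and the medium, and it had no number from the calculation: no barrier, no length, nothing on the transition state. For anyone who makes molecules, that is the usual position when looking at a scheme. The drawing is this: `C[C@@H:3]1[CH:5]=[C:1](C2CCC2)[CH2:6][C:8](=O)[O:9]1>>C/[CH:3]=[CH:5]\[C:1](C1CCC1)=[CH2:6].O=[C:8]=[O:9]`. The step drawn here, read from left to right, is a retro-hetero-Diels-Alder loss of carbon dioxide from a 3,6-dihydro-2-pyranone to a diene.

Start by walking around the ring. C3 carries the methyl group and is bonded to O9 and to C5. C5 is double-bonded to C1, which carries the cyclobutyl ring. C1 is bonded to the methylene carbon C6, C6 is bonded to the carbonyl carbon C8, and C8 is bonded to O9, so the ring has six members. Two bonds must break: C6-C8 and C3-O9. C6-C1 rises to a double bond, and so does C5-C3, while C1-C5 drops to a single bond. O9-C8 rises to a double bond, and C8 leaves with both of its oxygens as carbon dioxide. The methyl group stays on C3 and the cyclobutyl ring stays on C1, so both end up on the diene.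

The forecaster pictured both ring bonds stretching at once while the electrons moved around the ring. The forecaster reasoned that a strong carbon-oxygen single bond and a carbon-carbon single bond would both have to be broken before the gain from conjugation and from carbon dioxide arrived. It reasoned that this cost should set the height of the barrier. The forecaster judged that both bonds would have to be stretched well beyond their normal lengths. The forecaster expected C6-C8 to end up the longer of the two at the transition state. It concluded that the transition state should be central.

Now to the calculation. What follows is free energy (harmonic, 1 atm) at ωB97M-V/def2-TZVP on geometries from B3LYP-D3(BJ)/def2-SVP in the gas phase wherever nothing else is named, with each barrier counted from the reactant at its lowest located minimum. For the whole step, from the ring compound to the diene and carbon dioxide, the calculation gives a reaction energy of -7.8 kcal/mol in free energy (harmonic, 1 atm) between the separate, relaxed molecules of the two sides at ωB97M-V/def2-TZVP//B3LYP-D3(BJ)/def2-SVP in the gas phase. How high is the climb on the way there? It comes out as a 45.0 kcal/mol barrier in free energy (harmonic, 1 atm) above the reactant at its lowest located minimum at ωB97M-V/def2-TZVP//B3LYP-D3(BJ)/def2-SVP in the gas phase. The blind forecast of 38.0 kcal/mol for the barrier in free energy (harmonic, 1 atm) above the reactant at its lowest located minimum at ωB97M-V/def2-TZVP//B3LYP-D3(BJ)/def2-SVP in the gas phase came out 7.0 kcal/mol too low.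

Next come the two bonds that have to go, beginning with the carbon-carbon bond. The optimised structures have C6-C8 measuring 1.52 Å at the reactant end of the path and C6-C8 measuring 1.73 Å at the transition state. The forecast of 2.25 Å for C6-C8 came out 0.52 Å too long. The carbon-oxygen bond is the other one to look at. Along the same path the structures have C3-O9 measuring 1.44 Å at the reactant end of the path and C3-O9 measuring 2.30 Å at the transition state. The forecast of 2.05 Å for C3-O9 came out 0.25 Å too short.

The saddle point carries a single imaginary frequency of 451i cm-1. C6-C8 makes up 49% of the stretching of the two breaking bonds in the imaginary mode, and C3-O9 makes up 51% of the stretching of the two breaking bonds in the imaginary mode.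

Lengths are one measure of a bond, and bond orders are another. The bond orders are of Wiberg's kind, in the IAO basis and the charges are IAO charges, at B3LYP-D3(BJ)/def2-SVP. The saddle point has C6-C8 with a bond order of 0.65 at the transition state and C3-O9 with a bond order of 0.22. The carbons of the coming diene show C6-C1 with a bond order of 1.23, C5-C3 with a bond order of 1.48 and C1-C5 with a bond order of 1.40. For the carbon dioxide in the making there is O9-C8 with a bond order of 1.52.

Where does that put each breaking bond on its way from reactant to product? C6-C8 stands at 32% of its change in bond order, and C3-O9 stands at 76% of its change in bond order. At the transition state, C6-C8 is less advanced than C3-O9. On average the two breaking bonds stand at 54% of their change in bond order at the transition state. The blind forecast that the transition state would be central holds: the transition state is central.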